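The groups at the reacting atoms can be read straight off the drawing: `C[CH:6]=[C:5]=O.CC(C)(C)[CH:8]=[C:4]=O>>CC(C)(C)[C@H:8]1[C:5](=O)[C@H:6](C)[C:4]1=O`. As drawn, from left to right, this step is a [2+2] cycloaddition of two ketenes to a cyclobutane-1,3-dione. In `C[CH:6]=[C:5]=O`, C6 carries a methyl group and one hydrogen and is doubly bonded to C5, a carbon whose other partner is the ketene oxygen. In `CC(C)(C)[CH:8]=[C:4]=O`, C8 carries a tert-butyl group and one hydrogen and is doubly bonded to C4, which likewise has the ketene oxygen as its other partner. Each molecule therefore brings one substituted carbon and one carbonyl carbon to the step. C6-C4 forms, joining the methyl-bearing carbon to the carbonyl carbon of the other ketene. C5-C8 forms, joining the tert-butyl-bearing carbon to the remaining carbonyl carbon. C6-C5 drops to a single bond, and C8-C4 drops to a single bond. The product `CC(C)(C)[C@H:8]1[C:5](=O)[C@H:6](C)[C:4]1=O` has a new four-membered carbon ring with a ketone at C4 and at C5; between these two carbonyl carbons stand C6, bearing methyl and hydrogen, and C8, bearing tert-butyl and hydrogen. Gas phase, electronic energies, barriers from the separated molecules; the geometries come from B3LYP-D3(BJ)/def2-SVP. From M06-2X/def2-TZVP to ωB97M-V/def2-TZVP this step's barrier goes from 19.8 kcal/mol to 18.5 kcal/mol: by -1.3 kcal/mol. Computed alike, 51 steps of its class show a median move of -0.4 kcal/mol; eight of ten are found in the span from -1.4 kcal/mol to +0.1 kcal/mol: this step lies inside that span. A small median move, -0.4 kcal/mol: the allowance is what to mind; for a next step computed alike expect the barrier at ωB97M-V/def2-TZVP within 1.0 kcal/mol of its barrier at M06-2X/def2-TZVP plus the class's median: in eight of ten cases or more a counted step stayed within the allowance. Left as they are, this step's two barriers are 1.3 kcal/mol apart; with the median added the sum reads 19.4 kcal/mol and misses by 0.9 kcal/mol: within the allowance. This step does not belong to the 51 steps counted.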